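Start with the drawing, and watch what sits on the reacting atoms: `CC(=O)[N-:1][N+:9](C)=[CH2:6].COC(=O)O[CH:8]=[CH2:2]>>COC(=O)O[C@H:8]1[N:1](C(C)=O)[N:9](C)[CH2:6][CH2:2]1`. The step drawn here, read from left to right, is a 1,3-dipolar cycloaddition of an azomethine imine to an alkene. What do you see on the azomethine imine `[CH2:6]=[N+:9](C)[N-:1]C(C)=O`? N1 carries the negative charge and an acetyl group, while N9 carries the positive charge and a methyl group and has a double bond to the methylene carbon C6. And on the alkene `[CH2:2]=[CH:8]OC(=O)OC`? C8 bears the methoxycarbonyloxy group through an oxygen atom, and C2, at the other end of the double bond, is a methylene end. Which bonds change? C6-C2 forms, joining the two methylene carbons, and N1-C8 forms, putting the acetylated nitrogen on the carbon that bears the oxygen. C6-N9 drops to a single bond, and C2-C8 drops to a single bond. Where do you end up? Neither nitrogen carries a formal charge in the product `COC(=O)O[C@@H:8]1[CH2:2][CH2:6][N:9](C)[N:1]1C(C)=O`, and N1, N9, C6, C2 and C8 make up its five-membered ring. The zero of every barrier is the separated molecules; every structure stays as optimised in the gas phase; a solvent model changes the energy alone; barriers are told in electronic energy, at B3LYP-D3(BJ)/def2-SVP. This step has a barrier of 5.9 kcal/mol in the gas phase and one of 8.9 kcal/mol in a conductor-like polarizable continuum model of acetonitrile: the change of medium shifts the barrier by +3.0 kcal/mol. Looking at all 221 counted steps of this class, eight of ten shifts lie from +1.4 kcal/mol to +5.1 kcal/mol, around a median of +3.0 kcal/mol; this step, itself counted, lies within that span. Where a further step of this class comes in, add 3.0 kcal/mol to the value in the gas phase, and the result estimates that step's barrier in the conductor-like model of acetonitrile, the margin being 2.1 kcal/mol, the span's greatest distance from the median; the margin is on the shift alone, not on how true the continuum model is; the margin of this class is larger than half of its median shift (2.1 kcal/mol against 3.0 kcal/mol): in eight of ten counted steps the barrier shifts the same way, by +1.4 kcal/mol at one end and +5.1 kcal/mol at the other. Put to this step, the rule gives 5.9 kcal/mol plus 3.0 kcal/mol, or 8.9 kcal/mol: to the tenth the barrier computed in the conductor-like model of acetonitrile; had nothing been added, 3.0 kcal/mol would lie between the two. This step's numbers are for its endo transition state. On the same geometries the more reliable ωB97M-V/def2-TZVP gives this step a gas-phase barrier of 14.4 kcal/mol.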